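Question: what does the step `C/[C:4](O)=[C:5](\O)[CH:8](O)[CH:3]=O>>C[C:4](O)([CH:3]=O)/[C:5](O)=[CH:8]\O` do to its carbon skeleton, and what barrier does it carry? The steps of one class all share one pattern of changing bonds between the same elements; in this step a carbon-carbon bond forms, a carbon-carbon bond breaks, a carbon-carbon single bond becomes a double bond and a carbon-carbon double bond becomes a single bond; the members are steps that start from one molecule, taken from two public data sets and computed anew. In the steps of one class the same bonds change and the same ones share an atom; the members have at most 10 non-hydrogen atoms.

The reactant is an open chain of five carbons with three hydroxyl groups and a formyl group. C4 carries a methyl group and a hydroxyl group and is double-bonded to C5, which carries a hydroxyl group of its own. C5 is bonded to C8, a carbon with one hydrogen and the third hydroxyl group. C8 also carries C3, the formyl carbon, which ends the chain with its hydrogen and its carbonyl oxygen. C8-C3 breaks and C4-C3 forms, so the formyl group leaves C8 for C4. In the same step C5-C4 drops to a single bond and C8-C5 rises to a double bond. At the saddle point the reacting atoms C3, C4, C5 and C8 form a ring of four atoms. In the product C4 bears the methyl group, the hydroxyl group, the formyl group and C5, and the new double bond joins C5 to C8, which now bears its hydrogen and its hydroxyl group.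

Measured from the minimum at the reactant end of the path, the two barriers share one level, B3LYP-D3(BJ)/def2-SVP in the gas phase, which also gave geometries and harmonic frequencies; in this class one molecule passes through the saddle point. Vibrations keep half a quantum each even at absolute zero: the zero-point energy; its change on the way to the saddle point goes into the barrier. The electronic barrier of this step, 48.3 kcal/mol, becomes 46.9 kcal/mol with zero-point energy: the correction amounts to -1.4 kcal/mol. 812 of this class's steps give a median correction of -2.6 kcal/mol; their middle four fifths span -3.5 kcal/mol to -1.4 kcal/mol; the step told here lies at the upper end of that range. With only the electronic barrier of a further step in hand: take off 2.6 kcal/mol, keep 1.2 kcal/mol as margin; at least four of five counted steps lay inside. Applied here the rule yields 45.7 kcal/mol, the calculation 46.9 kcal/mol; that leaves 1.2 kcal/mol, which is inside the margin.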